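The forecaster's first thought went to the step as drawn, `CC(C)/[CH:1]=[S+:7]/[O-:8].CCO[C:4](C)=[CH2:3]>>CCO[C@@:4]1(C)[C@H:1](C(C)C)[S:7][O:8][CH2:3]1`.

The step drawn here, read from left to right, is a 1,3-dipolar cycloaddition of a sulfine (a thiocarbonyl oxide) to an alkene.

Partner A is `CC(C)/[CH:1]=[S+:7]/[O-:8]`, which bears C1, S7 and O8, and partner B is `[CH2:3]=[C:4](C)OCC`, which bears C3 and C4. Two bonds form, C1-C4 and O8-C3, and a five-membered ring closes through C1, S7, O8, C3 and C4. C4-C3 drops to a single bond, and C1-S7 drops to a single bond as well. C1 carries the isopropyl group, C4 carries the ethoxy group and a methyl group, and C3 is the methylene end.

Which of the two new bonds should be the shorter at the saddle point? The forecaster reasoned that the ethoxy group would stabilise positive character building on C4 as O8 bonds to C3. It expected O8-C3 to be the shorter forming bond on that account. It expected C1-C4 to be the longer one, and it reasoned that the groups on C1 and C4 would stretch that carbon-carbon contact further.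

How high should the climb be? The forecaster pictured those same groups on C1 and C4 pushing the barrier up. It judged partner B to be electron rich and partner A to be a good acceptor, and it concluded that these two features would keep the barrier in check.

Where on the path should the saddle point lie? The forecaster reasoned that both bonds would still be far from their final lengths at that point, and it thought the two pi systems would be only partly disrupted. It concluded that the transition state would be central.

Now to the calculation, which starts from the same two molecules. How many stages does the path have? The path has a single stage, and along the path C1-C4 and O8-C3 change together.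

The opening measure of the saddle point is the carbon-carbon contact. The optimised structure has a C1-C4 distance of 2.21 Å at the transition state. The forecast of 2.32 Å for C1-C4 was 0.11 Å too long, which counts as a hit. The carbon-oxygen contact comes next, with an O8-C3 distance of 2.05 Å. The forecast of 2.03 Å for O8-C3 was 0.02 Å too short, which counts as a hit. The path ends with a C1-C4 distance of 1.57 Å at the product end of the path and an O8-C3 distance of 1.41 Å.

How far have the bonds come at the saddle point? The yardstick is bond order, and the charges are IAO charges and the bond orders are of Wiberg's kind, in the IAO basis, at B3LYP-D3(BJ)/def2-SVP. The new bonds stand at C1-C4 with a bond order of 0.39 at the transition state and O8-C3 with a bond order of 0.40. The bonds already present in the partners stand at C1-S7 with a bond order of 1.27, C4-C3 with a bond order of 1.40 and S7-O8 with a bond order of 1.11. The two forming bonds have made 41% of their change in bond order on average. The blind forecast that the transition state would be central holds: the transition state is central.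

Does charge pass between the partners on the way up? Partner B has given up 0.13 e of charge at the transition state, and partner A has taken up 0.13 e of charge at the transition state. The new carbon-oxygen contact starts from O8 with a charge of -0.80 e at the reactant end of the path and C3 with a charge of -0.41 e. The saddle point has O8 with a charge of -0.68 e at the transition state and C3 with a charge of -0.23 e.

What does the climb cost? Energies enter here, and energies are given in electronic energy at ωB97X-D/def2-TZVP//B3LYP-D3(BJ)/def2-SVP in the gas phase, unless something else is named, and a barrier is counted from the complex of the two partners. Among the frontier orbitals stand the HOMO of partner B at -6.1 eV at B3LYP-D3(BJ)/def2-SVP and the LUMO of partner A at -1.9 eV at B3LYP-D3(BJ)/def2-SVP. The gap from the HOMO of partner B to the LUMO of partner A at B3LYP-D3(BJ)/def2-SVP, 4.2 eV, is smaller than the gap from the HOMO of partner A to the LUMO of partner B at B3LYP-D3(BJ)/def2-SVP, 7.7 eV.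

What do the two partners pay to reach their saddle-point shapes? The electronic distortion energy of partner B at B3LYP-D3(BJ)/def2-SVP in the gas phase, 13.0 kcal/mol, is smaller than that of partner A, 17.3 kcal/mol. Set against that cost stands an electronic interaction energy of -13.5 kcal/mol between the two distorted partners at the transition state at B3LYP-D3(BJ)/def2-SVP in the gas phase.

How does a surrounding medium enter? Going from the gas phase to the SMD (solvation model based on density) continuum model of acetonitrile at B3LYP-D3(BJ)/def2-SVP, in electronic energy, raises the barrier, counted from the separated molecules, by 2.4 kcal/mol. In the second case, going from the gas phase to the SMD (solvation model based on density) continuum model of toluene at B3LYP-D3(BJ)/def2-SVP, in electronic energy, raises the barrier, counted from the separated molecules, by 1.7 kcal/mol.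

Where does the path end in energy? The calculation has a reaction energy in electronic energy between the minima at the two ends of the path at ωB97X-D/def2-TZVP//B3LYP-D3(BJ)/def2-SVP in the gas phase that comes to -16.8 kcal/mol.

How high is the barrier above the complex? In the calculation, with the saddle point and the minima on both sides kept as optimised at B3LYP-D3(BJ)/def2-SVP, the barrier in electronic energy above the complex of the two partners in the gas phase comes to 26.0 kcal/mol at B3LYP-D3(BJ)/def2-SVP, 28.1 kcal/mol at B3LYP/6-31G(d), 25.2 kcal/mol at B3LYP-D3(BJ)/6-31G(d), 28.7 kcal/mol at M06-2X/6-311+G(d,p) and 36.6 kcal/mol at ωB97X-D/def2-TZVP. The blind forecast of 17.5 kcal/mol for the barrier in electronic energy above the complex of the two partners at ωB97X-D/def2-TZVP//B3LYP-D3(BJ)/def2-SVP in the gas phase was 19.1 kcal/mol too low.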